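In `Fc1c(F)c(F)c([C:4]#[N+:8][CH2-:2])c(F)c1F.CCN(C)[C:7]#[N:6]>>CCN(C)[C:7]1=[N:6][CH2:2][N:8]=[C:4]1c1c(F)c(F)c(F)c(F)c1F` two bonds have to be made, C4-C7 and C2-N6, and the same two are made in each of the five members of the series. The drawing has no bond that breaks outright: C7-N6 stands triple in `CCN(C)[C:7]#[N:6]` and double in `CCN(C)C1=NCN=C1c1c(F)c(F)c(F)c(F)c1F`, and C4-N8 likewise goes from triple to double. In the labelled reactant `Fc1c(F)c(F)c([C:4]#[N+:8][CH2-:2])c(F)c1F`, the three atoms C4, N8 and C2 form a linear-drawn unit, with a formal plus on N8 and a formal minus on C2. The two ends of that unit are the atoms that find new partners: C4 bonds to C7, and C2 bonds to N6. Each product contains a five-membered ring. That ring runs from C7 to N6, on to C2 and N8, then to C4 and back to C7. In the finished ring, C4 and C7 are neighbours, each with its own group, and C2 is a methylene carbon between the two nitrogens N6 and N8. The partner `CCN(C)[C:7]#[N:6]` is the same molecule throughout, with an amino nitrogen on C7 that bears one ethyl and one methyl group.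

What varies is the group on C4, and this group is bonded directly to a reacting atom. As drawn, the five members fall into two sets. Two of them attach a benzene ring to C4 through a ring carbon: pentafluorophenyl, `[CH2-:2][N+:8]#[C:4]c1c(F)c(F)c(F)c(F)c1F`, has fluorine on all five remaining ring carbons, and 4-bromophenyl, `[CH2-:2][N+:8]#[C:4]c1ccc(Br)cc1`, has one bromine on the ring carbon opposite the point of attachment. The other three attach a saturated group. Cyclopropyl, `[CH2-:2][N+:8]#[C:4]C1CC1`, is a three-membered ring bonded through one of its carbons; propyl, `[CH2-:2][N+:8]#[C:4]CCC`, is an open chain of three carbons; and in methoxymethyl, `[CH2-:2][N+:8]#[C:4]COC`, a methylene carbon links C4 to an oxygen that bears a methyl group.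

Three questions are open. How high is the barrier in each member? Where on the path does the transition state stand? Which quantity changes from member to member along with the barrier?

Here the level is ωB97M-V/def2-TZVP//B3LYP-D3(BJ)/def2-SVP in the gas phase, energies are told in electronic energy and a barrier is measured from the separated molecules, save where something else is named. The comparison starts with one member from each set: in the calculation, the barrier in electronic energy above the separated molecules at ωB97M-V/def2-TZVP//B3LYP-D3(BJ)/def2-SVP in the gas phase for the pentafluorophenyl member, 7.1 kcal/mol, is lower than that for the cyclopropyl member, 8.2 kcal/mol. The open chain comes out with a barrier for the propyl member of 7.1 kcal/mol in electronic energy above the separated molecules at ωB97M-V/def2-TZVP//B3LYP-D3(BJ)/def2-SVP in the gas phase. For the remaining pair, the barrier in electronic energy above the separated molecules at ωB97M-V/def2-TZVP//B3LYP-D3(BJ)/def2-SVP in the gas phase for the 4-bromophenyl member, 7.9 kcal/mol, and that for the methoxymethyl member, 8.3 kcal/mol, are about the same. All five barriers lie within a range of 1.2 kcal/mol between the lowest and the highest value of the barrier in electronic energy above the separated molecules at ωB97M-V/def2-TZVP//B3LYP-D3(BJ)/def2-SVP in the gas phase in the series.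

Does the reaction energy change from member to member along with the barrier? The calculation assigns a reaction energy of -71.4 kcal/mol in electronic energy between the separate, relaxed molecules of the two sides at ωB97M-V/def2-TZVP//B3LYP-D3(BJ)/def2-SVP in the gas phase for the pentafluorophenyl member. Cyclopropyl on C4 brings a reaction energy of -70.9 kcal/mol in electronic energy between the separate, relaxed molecules of the two sides at ωB97M-V/def2-TZVP//B3LYP-D3(BJ)/def2-SVP in the gas phase for the cyclopropyl member. The open chain stands at a reaction energy of -72.4 kcal/mol in electronic energy between the separate, relaxed molecules of the two sides at ωB97M-V/def2-TZVP//B3LYP-D3(BJ)/def2-SVP in the gas phase for the propyl member. The bromine-bearing ring comes with a reaction energy of -71.4 kcal/mol in electronic energy between the separate, relaxed molecules of the two sides at ωB97M-V/def2-TZVP//B3LYP-D3(BJ)/def2-SVP in the gas phase for the 4-bromophenyl member. Methoxymethyl on C4 has a reaction energy of -71.7 kcal/mol in electronic energy between the separate, relaxed molecules of the two sides at ωB97M-V/def2-TZVP//B3LYP-D3(BJ)/def2-SVP in the gas phase for the methoxymethyl member.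

The view now moves from the two ends of the path to the saddle point between them. The charges are IAO charges and the bond orders are of Wiberg's kind, in the IAO basis, at B3LYP-D3(BJ)/def2-SVP. On the position of that point along the path, the transition state is early in all five members. Which of the two new bonds has come further in each member? C2-N6 and C4-C7 are about equally far along at the transition state of the pentafluorophenyl member, and at the transition state of the cyclopropyl member, C4-C7 and C2-N6 are about equally far along. In the same way, at the transition state of the propyl member, C4-C7 and C2-N6 are about equally far along, and C4-C7 and C2-N6 are about equally far along at the transition state of the methoxymethyl member.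

The distances across the two new bonds are the next quantity. In the optimised structures, in rising order of the length of C4-C7 at the transition state: the 4-bromophenyl member, 2.20 Å; the methoxymethyl member, 2.40 Å, and the propyl member, 2.40 Å, and the cyclopropyl member, 2.41 Å, and the pentafluorophenyl member, 2.41 Å, about the same. For the other new bond, in rising order of the length of C2-N6 at the transition state: the pentafluorophenyl member, 2.25 Å; the cyclopropyl member, 2.29 Å, and the methoxymethyl member, 2.29 Å, about the same; the propyl member, 2.33 Å; the 4-bromophenyl member, 2.49 Å. Does the C2-N6 distance at the transition state go along with the barrier?

Among the five members, in two of the four pairs that differ in both, the lower barrier in electronic energy above the separated molecules at ωB97M-V/def2-TZVP//B3LYP-D3(BJ)/def2-SVP in the gas phase goes with the shorter C2-N6 distance at the transition state, in the other two with the longer: the two do not go one way together.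

Charges at the transition state come next, beginning with C4, the atom bonded to the varied group. On that atom the calculation places -0.04 e on C4 at the transition state of the pentafluorophenyl member, -0.03 e on C4 at the transition state of the cyclopropyl member and -0.02 e on C4 at the transition state of the propyl member. The two remaining members carry 0.01 e on C4 at the transition state of the 4-bromophenyl member and -0.05 e on C4 at the transition state of the methoxymethyl member. The atom C2, which bonds to N6, bears -0.10 e on C2 at the transition state of the pentafluorophenyl member, -0.12 e on C2 at the transition state of the cyclopropyl member and -0.13 e on C2 at the transition state of the propyl member. The same atom in the other two members has -0.14 e on C2 at the transition state of the 4-bromophenyl member and -0.12 e on C2 at the transition state of the methoxymethyl member.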